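Study note, starting with the groups on the reacting atoms as drawn: `C[CH:7](O)NC[C:4](=O)[OH:5]>>C[C:7]1(O)NC[C:4]1=O.[OH2:5]`. The steps of one class all share one pattern of changing bonds between the same elements; in this step a carbon-carbon bond forms, a hydrogen-oxygen bond forms, a carbon-hydrogen bond breaks and a carbon-oxygen bond breaks; the members are steps that start from one molecule, taken from two public data sets and computed anew. The class takes in which changing bonds share an atom and leaves out all else in a structure; in size the members go up to 10 non-hydrogen atoms.

The reactant is one open-chain molecule, a glycine whose nitrogen carries a carbon bearing a methyl group, a hydroxyl group and one hydrogen. That carbon is C7, and its hydrogen is H7. The nitrogen is a secondary amine, bonded to C7 on one side and to a methylene group on the other. The methylene carbon is bonded to C4, the carboxylic acid carbon, which carries a carbonyl oxygen and the hydroxyl oxygen O5. Between C7 and C4 stand the nitrogen and the methylene carbon. C7-H7 breaks and C4-O5 breaks. C7-C4 forms, and O5-H7 forms, giving the water molecule. At the saddle point the reacting atoms C7, H7, O5 and C4 form a ring of four atoms. The new carbon-carbon bond closes a four-membered ring in the organic product, made up of C7, the nitrogen, the methylene carbon and C4. C7 now bears methyl, hydroxyl, the nitrogen and C4, with no hydrogen, and C4 is a ketone carbon.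

The geometries come from B3LYP-D3(BJ)/def2-SVP; the barriers, electronic energies in the gas phase, count from the minimum at the reactant end of the path. Between M06-2X/def2-TZVP and ωB97M-V/def2-TZVP this step's barrier moves by -2.0 kcal/mol: from 92.0 kcal/mol to 90.0 kcal/mol. The 37 steps of its class computed alike show -2.6 kcal/mol in the median for that change, eight of ten between -3.6 kcal/mol and -1.1 kcal/mol: this step lies inside that span. For a next step of this class computed alike, add the class's median to its barrier at M06-2X/def2-TZVP and allow 1.5 kcal/mol either way for the barrier at ωB97M-V/def2-TZVP: in the class itself that held for eight of ten or more of the steps. This step's own barriers, 92.0 kcal/mol at M06-2X/def2-TZVP and 90.0 kcal/mol at ωB97M-V/def2-TZVP, differ by 2.0 kcal/mol; the class's median added gives a sum of 89.4 kcal/mol, 0.6 kcal/mol away: within the allowance. The 37 steps counted include this step.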